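Student: What has to happen to the bonds in `C[Si](C)(C)C[C@H:5]1[CH2:9][CH2:2][C:6]1=O>>C[Si](C)(C)C[CH:5]=[CH2:9].O=[C:6]=[CH2:2]`?

Tutor: Take the bonds one at a time. C2-C9 breaks and C5-C6 breaks, while C2-C6 rises to a double bond and C9-C5 rises to a double bond. The step drawn here, read from left to right, is a [2+2] cycloreversion of a cyclobutanone to a ketene and an alkene.

Now let us look at each molecule in turn. The reactant is `C[Si](C)(C)C[C@H:5]1[CH2:9][CH2:2][C:6]1=O`, a cyclobutanone whose four-membered ring runs through C5, C9, C2 and C6. C6 is the ring's carbonyl carbon, doubly bonded to the oxygen. C2 and C9 are methylene carbons, each with two hydrogens, and they are neighbours in the ring. C5 stands next to the carbonyl carbon and is the stereocentre of the drawing. It carries one hydrogen and a trimethylsilylmethyl group, in which a methylene carbon links C5 to a silicon atom with three methyl groups.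

The product side holds two separate molecules. One is the ketene `[CH2:2]=[C:6]=O`, with C2 as its methylene end and C6 as the carbon that bears the oxygen. The other is the alkene `[CH2:9]=[CH:5]C[Si](C)(C)C`, allyltrimethylsilane, with C9 as its methylene end and C5 as the alkene carbon that bears the trimethylsilylmethyl group.

The energies are electronic, in the gas phase; the two levels differ in how the energy is computed, not in the structures: the geometries are those of B3LYP-D3(BJ)/def2-SVP; by reaction energy is meant the difference between the separate, relaxed molecules of the two sides. At M06-2X/def2-TZVP this step's reaction energy is 23.7 kcal/mol; at ωB97M-V/def2-TZVP it is 26.0 kcal/mol; the shift is +2.3 kcal/mol. Over 53 counted steps of this class, the shift has a median of +2.3 kcal/mol, eight of ten from +2.0 kcal/mol to +2.7 kcal/mol; this step, one of those counted, lies inside that span. For a further step of this class, the class's rule gives that step's reaction energy at ωB97M-V/def2-TZVP as the one at M06-2X/def2-TZVP plus 2.3 kcal/mol; 0.4 kcal/mol is the margin, that span's farthest reach from its median; the margin tells how well the one level can stand in for the other in this class, not how accurate either is. Worked on this step, 23.7 kcal/mol plus 2.3 kcal/mol makes 26.0 kcal/mol: the value at ωB97M-V/def2-TZVP, to the tenth.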